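The ring of `C[c:10]1[n:2][cH:8][cH:5][n:6][n:7]1` carries a methyl group on C10, and C10 sits between N2 and N7. C5 carries only a hydrogen and has C8 and N6 as neighbours. The alkene `[CH2:1]=[CH:3]OC(=O)OC` has its carbonate oxygen on C3, while C1 is a bare methylene end. Two bonds form, C10-C3 and C5-C1, so the methyl-bearing ring carbon meets the oxygen-bearing alkene carbon and C10 ends up quaternary. In the product N6 and N7 are joined by a double bond, and so are N2 and C8, while the alkene's C1-C3 bond has dropped to a single bond.

From these structures the forecaster reasoned that a ring with three nitrogens would want an electron-rich partner. It expected the carbonate oxygen to donate less strongly than a simple ether oxygen, because its lone pair would be shared with the carbonyl. The alkene should then be only moderately activated, and the barrier should sit somewhat above that of a typical enol ether partner. The forecaster thought the methyl on C10 would add a mild further cost at the carbon that becomes quaternary. Giving up the stabilization of the ring should also have to be paid for in the transition state.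

For the overall energy the forecaster argued that trading two pi bonds for two sigma bonds should pay well. It expected the lost ring stabilization, the cost of the bicyclic adduct and the lost conjugation at the enol carbonate to take part of that back. The forecaster concluded that the reaction should still run clearly downhill.

What follows is electronic energy at ωB97M-V/def2-TZVP on geometries from B3LYP-D3(BJ)/def2-SVP in the gas phase wherever nothing else is named, with each barrier counted from the separated molecules. The calculation places the step at a barrier in electronic energy above the separated molecules at ωB97M-V/def2-TZVP//B3LYP-D3(BJ)/def2-SVP in the gas phase that comes to 23.8 kcal/mol. The blind forecast of 25.0 kcal/mol for the barrier in electronic energy above the separated molecules at ωB97M-V/def2-TZVP//B3LYP-D3(BJ)/def2-SVP in the gas phase came out 1.2 kcal/mol too high, which counts as a hit. The step as a whole comes with a -17.6 kcal/mol reaction energy in electronic energy between the separate, relaxed molecules of the two sides at ωB97M-V/def2-TZVP//B3LYP-D3(BJ)/def2-SVP in the gas phase. The blind forecast of -19.0 kcal/mol for the reaction energy in electronic energy between the separate, relaxed molecules of the two sides at ωB97M-V/def2-TZVP//B3LYP-D3(BJ)/def2-SVP in the gas phase came out 1.4 kcal/mol too low, which counts as a hit.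

Now the same saddle point in other kinds of energy. With zero-point energy included the step shows a barrier in electronic energy with zero-point energy above the separated molecules at ωB97M-V/def2-TZVP//B3LYP-D3(BJ)/def2-SVP in the gas phase that comes to 25.7 kcal/mol. Enthalpy brings a barrier in enthalpy above the separated molecules at ωB97M-V/def2-TZVP//B3LYP-D3(BJ)/def2-SVP in the gas phase that comes to 24.6 kcal/mol. In free energy the step stands at a barrier in free energy (harmonic, 1 atm) above the separated molecules at ωB97M-V/def2-TZVP//B3LYP-D3(BJ)/def2-SVP in the gas phase that comes to 40.2 kcal/mol.

The treatment of low modes after Grimme gives each vibration an entropy between that of a harmonic oscillator and that of a free rotor, the softer the vibration the closer to the rotor, and it leaves zero-point energy and enthalpy harmonic. Handled this way, the step shows a barrier in free energy (low modes after Grimme, 1 atm) above the separated molecules at ωB97M-V/def2-TZVP//B3LYP-D3(BJ)/def2-SVP in the gas phase that comes to 40.4 kcal/mol. A change of standard state leads to a barrier in free energy (harmonic, 1 M) above the separated molecules at ωB97M-V/def2-TZVP//B3LYP-D3(BJ)/def2-SVP in the gas phase that comes to 38.4 kcal/mol, and with the low modes handled as just described to a barrier in free energy (low modes after Grimme, 1 M) above the separated molecules at ωB97M-V/def2-TZVP//B3LYP-D3(BJ)/def2-SVP in the gas phase that comes to 38.5 kcal/mol.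

There is a second starting point for the count. From it, the step shows a barrier in electronic energy above the complex of the two partners at ωB97M-V/def2-TZVP//B3LYP-D3(BJ)/def2-SVP in the gas phase that comes to 28.0 kcal/mol. In free energy the same saddle point stands at a barrier in free energy (harmonic, 1 atm) above the complex of the two partners at ωB97M-V/def2-TZVP//B3LYP-D3(BJ)/def2-SVP in the gas phase that comes to 32.3 kcal/mol. Counted from the complex of the two partners the barrier in electronic energy at B3LYP-D3(BJ)/def2-SVP in the gas phase is 7.9 kcal/mol higher than counted from the separated molecules. Keep basis-set superposition in mind: with a double-zeta basis, partners that sit close use each other's basis functions, so the complex and the saddle point both come out a few kcal/mol too low relative to the separated molecules.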